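The oxazol-2-yl member: `O=[S:5]1(=O)[CH2:1][C:7](c2ccccc2)=[C:8](c2ncco2)[CH2:2]1>>O=[S:5]=O.c1ccc([C:7](=[CH2:1])[C:8](c2ncco2)=[CH2:2])cc1`

The trifluoromethyl member: `O=[S:5]1(=O)[CH2:1][C:7](c2ccccc2)=[C:8](C(F)(F)F)[CH2:2]1>>O=[S:5]=O.FC(F)(F)[C:8]([C:7](c1ccccc1)=[CH2:1])=[CH2:2]`

The pair shown is made of two reactions of a single class: from left to right as drawn, a cheletropic loss of sulfur dioxide from a 3-sulfolene to a diene each time.

Same in both: the left-hand side is one molecule, a five-membered ring running S5, C1, C7, C8, C2 and back to S5, with two oxygens on S5, a phenyl group on C7, and C1 and C2 as methylene carbons. The ring's double bond is C7-C8. The right-hand side is two molecules: sulfur dioxide, made of S5 and its two oxygens, and an open-chain diene with the carbon sequence C1, C7, C8, C2.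

Bonds gone: C1-S5 and C2-S5 break, so S5 ends with no bond to carbon and the ring is open. No pair of atoms gets a new connection. C1-C7 rises to a double bond, C8-C2 rises to a double bond, and C7-C8 drops to a single bond.

The one group that differs is the substituent on C8. In the oxazol-2-yl member it is an oxazole ring, joined through its carbon between oxygen and nitrogen. In the trifluoromethyl member it is a carbon bearing three fluorines. On each side of both reactions the group stands directly on C8, an atom whose bonds change. C8 has no bond to S5 on either side.

Reactants and products keep the structures optimised at B3LYP-D3(BJ)/def2-SVP, where their harmonic frequencies are computed as well; the reaction energies compared come from the single level B3LYP-D3(BJ)/def2-SVP, for the gas phase; for both members the reaction energy is taken between the separate, relaxed molecules of the two sides, right-hand side less left-hand side; two reaction energies within 1.0 kcal/mol of each other are too close to call; otherwise the more negative one is named as the lower; in the free energies the temperature is 298.15 K and each molecule is an ideal gas at 1 atm; one molecule ends as two in both reactions: translation and rotation are gained at the cost of vibration, a gain of entropy that the free energy counts and the electronic energy does not.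

For the reaction energy in electronic energy the calculation returns 10.6 kcal/mol for the oxazol-2-yl member and 8.2 kcal/mol for the trifluoromethyl member, so that the trifluoromethyl member lies 2.4 kcal/mol lower.

In free energy the reaction energy of the oxazol-2-yl member is -5.6 kcal/mol and that of the trifluoromethyl member -8.2 kcal/mol; the difference comes to 2.6 kcal/mol, and the lower value belongs to the trifluoromethyl member.

The trifluoromethyl member's reaction energy less the oxazol-2-yl member's equals the energy of an exchange on paper, in which the trifluoromethyl member's reaction runs forwards and the oxazol-2-yl member's backwards.

From electronic energy to free energy, -16.2 kcal/mol is the shift of the oxazol-2-yl member's reaction energy and -16.4 kcal/mol that of the trifluoromethyl member's: the difference goes from -2.4 kcal/mol to -2.6 kcal/mol, a change of 0.2 kcal/mol.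

Within the class (365 counted pairs from 285 reactions), this change of the kind of energy shifts a reaction energy by 16.4 kcal/mol and the difference within a pair by 0.4 kcal/mol, median sizes; in eight pairs out of ten the difference changes by at most 0.8 kcal/mol; a lower member can be named in electronic energy in 269 pairs: in free energy the same member is lower in 248, the other in none, and the call is too close in 21; that count includes this pair.

Looking ahead to the next pair of this class, the difference in electronic energy serves as the estimate in free energy, to within 0.8 kcal/mol eight times out of ten; the ranking is kept in 248 of 269 ranked pairs; single reaction energies are shifted at least twice as much, 16.4 kcal/mol against 0.4 kcal/mol in the median; the accuracy of the harmonic treatment is not what these counts test.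

In this pair the difference changes by 0.2 kcal/mol, within the rule's 0.8 kcal/mol; and the trifluoromethyl member keeps the lower reaction energy from electronic energy to free energy.

How often such an estimate holds was counted on some computed cases of the class; for further cases it may hold less often.

The def2-SVP basis is too small for the bonds of oxidised sulfur. The electronic reaction energies are better taken from ωB97M-V/def2-TZVP, which on the same geometries gives +18.8 kcal/mol for the oxazol-2-yl member and +16.7 kcal/mol for the trifluoromethyl member. In free energy that makes +2.6 kcal/mol for the oxazol-2-yl member, which is uphill, not downhill.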